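In `COC(OC)[C@H:4](C(C)C)[C:1](=O)[N:5]=[N+:9]=[N-:7]>>COC(OC)[C@H:4](C(C)C)[N:5]=[C:1]=O.[N:9]#[N:7]`, three bonds have to be made or broken: C4-N5 is made, while C4-C1 and N5-N9 are broken. As drawn, from left to right, this step is a Curtius rearrangement.

The reactant is an acyl azide. Its carbonyl carbon C1 carries the carbonyl oxygen, a single bond to C4 and a single bond to N5. N5 heads an open chain of three nitrogen atoms, N5, N9 and N7, joined by two double bonds as drawn, with a formal positive charge on the central N9 and a formal negative charge on the terminal N7. C4 is a stereocentre with four different attachments: a hydrogen, an isopropyl group, C1, and a carbon that bears two methoxy groups. The hydrogen, the isopropyl group and the two methoxy groups stand unchanged on both sides of the arrow.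

The migrating partner is C4, which loses its bond to C1 and gains one to N5. In the drawn product, N5 occupies the place that C1 held at the stereocentre, and the arrangement of the other three attachments on C4 is retained. The N5-N9 bond breaks, which releases N9 and N7 as a separate molecule. The C1-N5 bond rises to a double bond, and the N9-N7 bond rises to a triple bond. The two products are the isocyanate `COC(OC)[C@@H:4]([N:5]=[C:1]=O)C(C)C`, in which N5 bears C4 and C1 bears double bonds to N5 and to oxygen, and uncharged molecular nitrogen, `N#N`.

Counted from the reactant at its lowest located minimum: electronic energies, gas phase, geometries from B3LYP-D3(BJ)/def2-SVP throughout. At B3LYP-D3(BJ)/def2-SVP this step's barrier is 35.5 kcal/mol, at B3LYP-D3(BJ)/def2-TZVP 30.4 kcal/mol: a move by -5.1 kcal/mol. Its class, 203 steps computed alike, has a median of -5.7 kcal/mol for that change, with eight of ten from -6.8 kcal/mol to -5.2 kcal/mol: this step lies over the upper end of that span. For a next step of this class computed alike: add the class's median to the barrier at B3LYP-D3(BJ)/def2-SVP and allow for 1.1 kcal/mol: so near the sum came to the barrier at B3LYP-D3(BJ)/def2-TZVP in eight of ten or more of these steps. For this step too the sum came within the allowance: 29.8 kcal/mol, 0.6 kcal/mol from its barrier at B3LYP-D3(BJ)/def2-TZVP.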